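`C/[N:7]=[C:5](\C)[O:9][c:1]1cccc(C2CC2)c1>>C[N:7]([C:5](C)=[O:9])[c:1]1cccc(C2CC2)c1`

`COC(=O)c1ccc[c:1]([O:9]/[C:5](C)=[N:7]/C)c1>>COC(=O)c1ccc[c:1]([N:7](C)[C:5](C)=[O:9])c1`

One class holds both reactions shown: taken from left to right as drawn, either one is a Chapman rearrangement.

Both reactions share one core: a benzene ring with a side chain at C1 and a second group elsewhere on the ring. In the cyclopropyl member and the methoxycarbonyl member alike, the left-hand side is an aryl imidate. Its side chain runs from C1 through O9 to C5, and C5 carries a methyl group and a double bond to N7, which carries a methyl group of its own. The right-hand side of each is a tertiary amide, with N7 on the ring at C1 and O9 as the carbonyl oxygen on C5. One molecule stands on each side, made of the same atoms.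

Setting the two sides against each other, the right-hand side has a new C1-N7 bond, and the C1-O9 bond is gone. O9-C5 rises to a double bond, and C5-N7 drops to a single bond.

The one group changed from member to member is the second ring substituent. The cyclopropyl member has a cyclopropyl ring there, and the methoxycarbonyl member has a methyl ester, joined to the ring through its carbonyl carbon. On both the left-hand and right-hand sides, this group stands meta to C1, with one ring carbon between its own ring carbon and C1. It therefore sits on none of the atoms whose bonds change and next to none of them.

Lower means further towards the negative; at 1.0 kcal/mol or less apart, two reaction energies are too close to call; the structures of reactants and products were optimised once, in the gas phase, and both media use them; neither the kind of energy nor the level changes: each number is an electronic reaction energy at B3LYP-D3(BJ)/def2-SVP; both reaction energies are defined alike: the difference between the reactant and the product, each at its lowest located minimum, with the left-hand side subtracted.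

In the gas phase the reaction energy of the cyclopropyl member is -21.3 kcal/mol and that of the methoxycarbonyl member -20.6 kcal/mol, 0.7 kcal/mol from each other: no lower member is named.

In a conductor-like polarizable continuum model of acetonitrile the cyclopropyl member shows a reaction energy of -23.7 kcal/mol, the methoxycarbonyl member one of -22.1 kcal/mol, so that the cyclopropyl member lies 1.6 kcal/mol lower.

The difference, the methoxycarbonyl member's reaction energy less the cyclopropyl member's, is what a formal exchange would cost or give: the methoxycarbonyl member's reaction forwards together with the cyclopropyl member's backwards.

Putting the conductor-like model of acetonitrile in place of the gas phase shifts the cyclopropyl member's reaction energy by -2.4 kcal/mol and the methoxycarbonyl member's by -1.5 kcal/mol; the difference between the two changes by 0.9 kcal/mol, from +0.7 kcal/mol to +1.6 kcal/mol.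

In this class, where 178 pairs of 132 reactions are counted, a pair's difference changes by a median of 0.3 kcal/mol, against 1.3 kcal/mol for a reaction energy alone, both as sizes; in eight pairs out of ten the change is 0.9 kcal/mol or less; ranking is possible in the gas phase for 67 pairs: in the conductor-like model of acetonitrile the ranking comes out the same in 47, opposite in 1, too close to call in 19; the pairs counted for the class include this pair.

On a further pair from this class, carry the difference in the gas phase over unchanged; eight times out of ten the difference in the conductor-like model of acetonitrile lies within 0.9 kcal/mol of that; the ranking is kept in 47 of 67 ranked pairs; for a single reaction energy the median shift is 1.3 kcal/mol: at least twice a difference's 0.3 kcal/mol; the counts compare one setting with the other and give no verdict on the continuum model.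

Carried over unchanged, this pair's difference would be off by 0.9 kcal/mol, within the 0.9 kcal/mol allowed; the call is too close in the gas phase; in the conductor-like model of acetonitrile the lower reaction energy belongs to the cyclopropyl member.

How often such an estimate holds was counted on some computed cases of the class; for further cases it may hold less often.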